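The bonds to be made and broken are read from this drawing: `C/[N+:4]([CH2-:6])=[CH:2]/[C:8](C)=O.[CH:1]#[CH:9]>>C[N:4]1[CH2:6][CH:9]=[CH:1][C@@H:2]1[C:8](C)=O`. The step drawn here, read from left to right, is a 1,3-dipolar cycloaddition of an azomethine ylide to an alkyne. On the product side two bonds are new, C2-C1 and C6-C9, and no pair of atoms bonded on the left stands apart on the right. The ylide is a chain of three reacting atoms, C6, N4 and C2. N4 bears a methyl group and the formal positive charge, and it is double-bonded to C2. C6 is a methylene end with the formal negative charge. C2 carries one hydrogen and an acetyl group, attached through its carbonyl carbon C8. The alkyne is acetylene itself, with one hydrogen on each of C1 and C9. C1-C9, triple in the alkyne, is double in the product. In the product N4 and C2 are joined by a single bond, and neither N4 nor C6 bears a formal charge. The product is a five-membered ring of one nitrogen and four carbons. C2 has four different neighbours, hydrogen, N4, C1 and C8, and is drawn as one configuration of a stereocentre. The energies are electronic, in the gas phase; one set of geometries, optimised at B3LYP-D3(BJ)/def2-SVP, serves both levels; by reaction energy is meant the difference between the separate, relaxed molecules of the two sides. From B3LYP-D3(BJ)/def2-SVP to B3LYP-D3(BJ)/def2-TZVP this step's reaction energy goes from -69.7 kcal/mol to -62.8 kcal/mol, a shift of +6.9 kcal/mol. In this class, with 482 steps counted, the median shift is +7.2 kcal/mol, with eight of ten between +5.8 kcal/mol and +8.2 kcal/mol; this step is among those counted and lies inside that span. On a further step of the class, add 7.2 kcal/mol to its reaction energy at B3LYP-D3(BJ)/def2-SVP to estimate the one at B3LYP-D3(BJ)/def2-TZVP, give or take 1.4 kcal/mol, that span's farthest reach from its median; it is the shift's spread that the margin measures: how near either level comes to the true value is another matter. On this step: -69.7 kcal/mol plus 7.2 kcal/mol gives -62.5 kcal/mol; the calculation at B3LYP-D3(BJ)/def2-TZVP has -62.8 kcal/mol; 0.3 kcal/mol apart, inside the margin.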